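Look at the two molecules on the board, the diene `CC[C:6]([CH:3]=[CH2:2])=[CH2:4]` and the imine `CC/[CH:1]=[N:9]/C`. What sits on the atoms that will react? On the diene, the ethyl group stands on C6, the inner carbon bonded to the methylene end C4. The other inner carbon, C3, carries a hydrogen and is bonded to the other methylene end, C2. On the imine, C1 carries an ethyl group and a hydrogen, N9 carries a methyl group, and a double bond joins the two.

How can these two combine? Each end of the diene can bond to either atom of the imine, and that leaves you two pairings. One joins C4 to C1 and C2 to N9; this is the meta pairing, written out as `CC[C:6]([CH:3]=[CH2:2])=[CH2:4].CC/[CH:1]=[N:9]/C>>CC[C:6]1=[CH:3][CH2:2][N:9](C)[C@@H:1](CC)[CH2:4]1`. The other joins C2 to C1 and C4 to N9; this is the para pairing, written out as `CC[C:6]([CH:3]=[CH2:2])=[CH2:4].CC/[CH:1]=[N:9]/C>>CC[C:6]1=[CH:3][CH2:2][C@@H:1](CC)[N:9](C)[CH2:4]1`. Either way two new bonds form, and the drawn product holds a ring of six atoms. On the meta pairing, C6-C3 rises to a double bond, C4-C6 and C3-C2 drop to a single bond, and C1-N9 drops to a single bond. Each pairing comes in an endo and an exo form, named by the ethyl group on C1. You now have four paths from one pair of starting molecules: endo meta, exo meta, exo para and endo para. Their products, in that order, are `CCC1=CCN(C)[C@@H](CC)C1`, `CCC1=CCN(C)[C@H](CC)C1`, `CCC1=CC[C@@H](CC)N(C)C1` and `CCC1=CC[C@H](CC)N(C)C1`. The two products drawn for each pairing are mirror images, but the hand shown is arbitrary: each path gives both enantiomers.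

What should one expect from the structures alone? The forecaster reasoned that the ethyl group would raise the electron density mainly on C4 and make it the more nucleophilic end. It thought that C1 would be electron-poor and N9 electron-rich. The forecaster judged that C4 with C1 would be the better match, and that each para path would carry a mismatch. The forecaster argued that the ethyl group on C1 would get in the diene's way on the endo paths. The forecaster expected that exo would lie below endo for each pairing. The forecaster expected that the exo meta path would have the lowest barrier, that the endo meta path would come next, that the exo para path would come third and that the endo para path would have the highest.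

Now the barriers themselves. Energies are given in electronic energy at ωB97M-V/def2-TZVP//B3LYP-D3(BJ)/def2-SVP in the gas phase and a barrier is counted from the separated molecules, unless something else is named. The blind forecast that the barriers would rise in the order the exo meta path, the endo meta path, the exo para path and the endo para path does not hold: in rising order of the barrier in electronic energy above the separated molecules at ωB97M-V/def2-TZVP//B3LYP-D3(BJ)/def2-SVP in the gas phase: the exo meta path, 24.8 kcal/mol, and the exo para path, 25.6 kcal/mol, about the same; the endo meta path, 26.8 kcal/mol; the endo para path, 28.4 kcal/mol.

What do the four saddle points look like? By bond order is meant the Wiberg bond order in the IAO basis, by charge the IAO charge, at B3LYP-D3(BJ)/def2-SVP. The optimised structure of the endo meta path has lengths of 2.21 Å for C4-C1 and 2.06 Å for C2-N9 at the transition state of the endo meta path. C2-N9 and C4-C1 are about equally far along at the transition state of the endo meta path, and the transition state of the endo meta path is central. The exo meta path has lengths of 2.35 Å for C4-C1 and 1.98 Å for C2-N9 at the transition state of the exo meta path, and the transition state of the exo meta path is early.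

Now the para pairing, where C1 bonds to C2 and N9 bonds to C4. The endo para path has lengths of 2.20 Å for C2-C1 and 2.08 Å for C4-N9 at the transition state of the endo para path. At the transition state of the endo para path, C4-N9 and C2-C1 are about equally far along, and the transition state of the endo para path is early. The exo para path has lengths of 2.32 Å for C2-C1 and 1.99 Å for C4-N9 at the transition state of the exo para path, and the transition state of the exo para path is early.

Where does that leave the two exo paths? The barrier in electronic energy above the separated molecules at ωB97M-V/def2-TZVP//B3LYP-D3(BJ)/def2-SVP in the gas phase of the exo para path and that of the exo meta path lie 0.8 kcal/mol apart, which counts as about the same. The exo meta path and the exo para path lie too close to name a winner. Take the two meta paths next. The barrier in electronic energy above the separated molecules at ωB97M-V/def2-TZVP//B3LYP-D3(BJ)/def2-SVP in the gas phase of the exo meta path lies 2.0 kcal/mol below that of the endo meta path. The computed series has a range of 3.6 kcal/mol between the lowest and the highest value of the barrier in electronic energy above the separated molecules at ωB97M-V/def2-TZVP//B3LYP-D3(BJ)/def2-SVP in the gas phase in the series.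

And the products? For the four rings, in rising order of the reaction energy in electronic energy between the separate, relaxed molecules of the two sides at ωB97M-V/def2-TZVP//B3LYP-D3(BJ)/def2-SVP in the gas phase: the endo meta path, -32.6 kcal/mol, and the exo meta path, -32.6 kcal/mol, and the endo para path, -32.5 kcal/mol, and the exo para path, -32.5 kcal/mol, about the same.

Now the charge on N9. In rising order of the charge on N9 at the transition state: the endo meta path, -0.27 e, and the endo para path, -0.27 e, about the same; the exo meta path, -0.23 e, and the exo para path, -0.23 e, about the same. Does the barrier go along with the charge on N9 across these four paths?

Among the four paths, in every pair that differs in both, the lower barrier in electronic energy above the separated molecules at ωB97M-V/def2-TZVP//B3LYP-D3(BJ)/def2-SVP in the gas phase goes with the less negative charge on N9 at the transition state; in one further pair the barrier differs though that charge does not.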